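Which groups sit on or next to the reacting atoms? The reaction as drawn is `C[C@@H:4]1[CH:5]=[C:9](C(=O)C(F)(F)F)[CH2:8][N:3]=[N:6]1>>C/[CH:4]=[CH:5]\[C:9](C(=O)C(F)(F)F)=[CH2:8].[N:3]#[N:6]`. In the reactant, `C[C@@H:4]1[CH:5]=[C:9](C(=O)C(F)(F)F)[CH2:8][N:3]=[N:6]1`, C4 bears a methyl group and one hydrogen, and it is a stereocentre as drawn. C5 bears one hydrogen. C9 bears a carbonyl group, and the carbon of that carbonyl group carries a trifluoromethyl group. C8 is a methylene carbon with two hydrogens. N3 and N6 bear no substituent.

What kind of ring is this? It is a six-membered ring of four carbon atoms and two nitrogen atoms, running from C4 through C5, C9, C8, N3 and N6 back to C4. The two nitrogen atoms are neighbours and share a double bond. The ring holds one further double bond, between C5 and C9.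

The step drawn here, read from left to right, is a retro-Diels-Alder loss of dinitrogen from a 3,6-dihydropyridazine to a diene.

Which bonds break? Two bonds break, C4-N6 and C8-N3, and these are the two single bonds that tie the nitrogen pair to the carbon framework. No new bond forms between atoms that were apart in the reactant.

What becomes of the bonds that stay? C4-C5 rises to a double bond. C9-C8 rises to a double bond. C5-C9 drops to a single bond. N3-N6 rises to a triple bond.

How do the two breaking bonds differ as drawn? C4-N6 ends at the carbon with the methyl group, and the neighbour of that carbon in the chain is C5, with its single hydrogen. C8-N3 ends at the methylene carbon, and the neighbour of that carbon is C9, with the carbonyl group.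

What leaves the step? Two molecules do: the diene `[CH2:8]=[C:9](/[CH:5]=[CH:4]\C)C(=O)C(F)(F)F` and dinitrogen, `N#N`. The diene is an open chain of the four carbons C4, C5, C9 and C8. The methyl group stands on C4 at one end of that chain, and C8 is a methylene end at the other. The carbonyl group with its trifluoromethyl group stays on C9, an inner carbon of the diene, directly beside the new double bond to C8.

Counted from the minimum at the reactant end of the path, the energies are electronic, at B3LYP-D3(BJ)/def2-SVP in the gas phase; how far a bond has come is measured by the share made of its change in Wiberg bond order from end to end of the path. The step has a barrier of 10.7 kcal/mol and a reaction energy of -30.6 kcal/mol. The saddle point in numbers: C4-N6 1.97 Å (bond order 0.48) and C8-N3 1.72 Å (bond order 0.66). On the mean the two breaking bonds have come 40% of their way at the saddle point; the 274 steps of its class computed alike show a median of 38%, eight of ten between 35% and 41%: this step lies at the upper edge of that span, within a point of its end. These steps split at their median reaction energy, -31.5 kcal/mol: the more downhill half has its saddle points at a median of 38%, the other half at 39%: within a point of each other: in this class the two halves do not part; this step is of the less downhill half. Beside two other classes computed alike, from the most downhill on, each with its median reaction energy and the median of how far the bonds have come at its saddle points: this step's own class, 274 steps: -31.5 kcal/mol, 38%; 657 steps of the kind a 1,3-dipolar cycloaddition of a diazo compound to an alkene: -23.3 kcal/mol, 34%; 508 steps of the kind a [1,5]-sigmatropic hydrogen shift: -3.4 kcal/mol, 49%. Within 3 points of the median of this step's class: there lie eight of ten or more of its steps, and so much a next step of the class has to allow for. For steps of this kind the more reliable ωB97M-V/def2-TZVP puts the reaction energy about 5 kcal/mol lower than B3LYP-D3(BJ)/def2-SVP does, which would make it about -36 kcal/mol for this step. ωB97M-V/def2-TZVP also gives this step a barrier of 14.8 kcal/mol, though there it is not clearly the better level. At ωB97M-V/def2-TZVP the median reaction energy for this step's class would be about -36 kcal/mol in place of -31.5 kcal/mol. At ωB97M-V/def2-TZVP the median reaction energy for the 1,3-dipolar cycloaddition of a diazo compound to an alkene would be about -31 kcal/mol in place of -23.3 kcal/mol.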